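`[H]/N=[C:2](N)/[C:4](=N\[H])[C:1](O)=[CH2:5]`

The two reactants share one skeleton. C2 bears an amino group and an imine nitrogen, C4 is an imine carbon bonded to C2 and to C1, and C1 is doubly bonded to the methylene carbon C5. The only position that varies is C1: it carries a hydroxy group in `[H]/N=[C:2](N)/[C:4](=N\[H])[C:1](=[CH2:5])O` and a hydrogen in `[H]/N=[C:2](N)/[C:4]([CH:1]=[CH2:5])=N\[H]`. C1 itself gains and loses no bond to a new partner; it sits between C4 and C5, next to both atoms at which C2 is exchanged. Written out for the hydroxy member, the step is `[H]/N=[C:2](N)/[C:4](=N\[H])[C:1](O)=[CH2:5]>>[H]/N=[C:2](\N)[CH2:5][C:1](O)=[C:4]=N`. C2-C5 forms and C4-C2 breaks, and the four reacting atoms make up a ring of four at the saddle point. In the product C1 is doubly bonded to C4, and C5 is a methylene group between C1 and C2.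

From the structures alone, the forecaster pictured C2 as a cation-like migrating group. It reasoned that the three-carbon frame would have to carry negative character at C5 and C4. The hydroxy group on C1 was expected to push electron density toward C5, so that C5 should reach C2 more readily. The forecaster thought that a stabilised hydroxy reactant could eat into this gain. It concluded that the activation of C5 would prevail, and it guessed that the hydroxy member would have the barrier below the other by a small gap.

For the comparison of the two barriers, energies are given in electronic energy at B3LYP-D3/TZVP in the gas phase, unless something else is named, and a barrier is counted from the reactant as the data set optimised it on its own. The energies are the RGD1 data set's own, at B3LYP-D3/TZVP; the set assigned each saddle point to its reaction with a trained classifier and reports no path followed from any of them at a DFT level; bond orders and charges are ours, at B3LYP-D3(BJ)/def2-SVP on the data set's geometries. The calculation gives the following for the pair: the barrier in electronic energy at B3LYP-D3/TZVP in the gas phase (above the reactant as the data set optimised it on its own) of the hydroxy member lies 1.9 kcal/mol above that of the hydrogen member. On which member lies below the other: the blind forecast that the hydroxy member would have the lower barrier does not hold: the barrier in electronic energy at B3LYP-D3/TZVP in the gas phase (above the reactant as the data set optimised it on its own) for the hydroxy member, 85.2 kcal/mol, is higher than that for the hydrogen member, 83.3 kcal/mol. On the size of the gap: the blind forecast of 3.0 kcal/mol for the gap by which the hydroxy member would lie below the other, both barriers taken in electronic energy at B3LYP-D3/TZVP in the gas phase (above the reactant as the data set optimised it on its own), came out 4.9 kcal/mol too large.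

The two saddle points can now be set side by side, and charges are IAO charges and bond orders are Wiberg bond orders in the IAO basis, at B3LYP-D3(BJ)/def2-SVP on the data set's geometries. The substituent stands next to C5. The bond to ask about at this point is C2-C5, and the calculation finds that C2-C5 at the transition state of the hydroxy member, 1.97 Å, is shorter than that bond at the transition state of the hydrogen member, 2.16 Å. For the bond on the other side of C1, C4-C2 at the transition state of the hydroxy member, 1.94 Å, is shorter than C2-C4 at the transition state of the hydrogen member, 2.08 Å. Within the hydroxy member, at the transition state of the hydroxy member, C2-C5 and C4-C2 are about equally far along. Within the hydrogen member, C2-C4 at the transition state of the hydrogen member, 2.08 Å, is shorter than C2-C5, 2.16 Å. As to the position of each saddle point between its two sides, the transition state is central in both members. The product sides differ as well: the reaction energy in electronic energy at B3LYP-D3/TZVP in the gas phase (between the molecules of the two sides, each as the data set optimised it on its own) for the hydroxy member, 17.1 kcal/mol, is higher than that for the hydrogen member, 4.1 kcal/mol.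

The charges on the reacting atoms remain. On the migrating carbon, the calculation gives that the charge on C2 at the transition state of the hydroxy member, 0.23 e, is more positive than that at the transition state of the hydrogen member, 0.18 e. On the carbon that gives it up, the charge on C4 at the transition state of the hydroxy member, 0.07 e, is more negative than that at the transition state of the hydrogen member, 0.18 e. On the carbon that receives it, the charge on C5 at the transition state of the hydrogen member, -0.21 e, is more positive than that at the transition state of the hydroxy member, -0.27 e. Which charge on C5 goes with the lower barrier in this pair?

In this pair the lower barrier in electronic energy at B3LYP-D3/TZVP in the gas phase goes with the less negative charge on C5 at the transition state.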